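`C/[CH:8]=[N+:5](/C)[O-:4].CO[C:3](C)=[CH2:9]>>CO[C@:3]1(C)[O:4][N:5](C)[C@H:8](C)[CH2:9]1`

`C/[CH:8]=[N+:5](/C)[O-:4].C[C:3](C(F)(F)F)=[CH2:9]>>C[C@H:8]1[N:5](C)[O:4][C@@:3](C)(C(F)(F)F)[CH2:9]1`

Each of the two reactions drawn here, read from left to right, is a 1,3-dipolar cycloaddition of a nitrone to an alkene.

Both reactions share the nitrone, whose three-atom unit runs C8, N5, O4. C8 carries one hydrogen and a methyl group and is double-bonded to N5; N5 carries a methyl group and a formal positive charge; O4 is singly bonded to N5 and carries a formal negative charge. Both alkenes share a skeleton as well: a terminal methylene carbon, C9, double-bonded to C3, with a methyl group on C3. In each reaction two bonds form, C8-C9 and O4-C3, and no bond breaks as drawn: C8-N5 drops to a single bond, and C9-C3 drops to a single bond. The one group that is changed is the other substituent on C3: a methoxy group, joined through its oxygen, in the methoxy member, and a trifluoromethyl group, joined through its carbon, in the trifluoromethyl member. This group stands directly on an atom that gains a bond, the one to O4. Each product is a neutral five-membered ring, an isoxazolidine, made up of O4, N5, C8, C9 and C3, with methyl groups on N5 and C8; C3 keeps its methyl group and the changed group.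

Which barrier is the lower is said only for gaps over 1.0 kcal/mol; the kind of energy and the medium stay the same throughout: electronic energy, in the gas phase; both levels use one set of geometries, optimised at B3LYP-D3(BJ)/def2-SVP; either member's barrier starts from the separated molecules.

At B3LYP-D3(BJ)/def2-SVP one finds a barrier of 10.3 kcal/mol for the methoxy member and of 7.9 kcal/mol for the trifluoromethyl member; the gap is 2.4 kcal/mol, and the lower barrier is the trifluoromethyl member's.

The methoxy member's barrier stands at 16.5 kcal/mol and the trifluoromethyl member's at 14.6 kcal/mol at ωB97M-V/def2-TZVP; between the two lies a gap of 1.9 kcal/mol, the trifluoromethyl member being the lower.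

Between B3LYP-D3(BJ)/def2-SVP and ωB97M-V/def2-TZVP the two barriers move by +6.2 kcal/mol (the methoxy member) and +6.7 kcal/mol (the trifluoromethyl member): the gap (the trifluoromethyl member's barrier less the methoxy member's) goes from -2.4 kcal/mol to -1.9 kcal/mol and so moves by 0.5 kcal/mol.

Across 340 counted pairs of 432 reactions in this class, barriers move by 5.3 kcal/mol in the median, gaps by 0.6 kcal/mol, each taken without its sign; in eight of ten pairs the gap moves by 1.0 kcal/mol at most; the order that is called at B3LYP-D3(BJ)/def2-SVP, in 249 pairs, stands at ωB97M-V/def2-TZVP in 214, is turned round in 1 and is too close to call in 34; the class's count takes in this pair too.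

For a further pair of this class, the gap at ωB97M-V/def2-TZVP is estimated as the gap at B3LYP-D3(BJ)/def2-SVP, plus or minus 1.0 kcal/mol in eight cases of ten; the barriers themselves move at least twice as far: 5.3 kcal/mol in the median against 0.6 kcal/mol; what is counted is what the change of level does to a pair's gap, not the error of either level.

Worked on this pair: a move of 0.5 kcal/mol, within the allowance of 1.0 kcal/mol; and the order stands: the lower barrier is the trifluoromethyl member's at B3LYP-D3(BJ)/def2-SVP and at ωB97M-V/def2-TZVP.

How often such an estimate holds was counted on some computed cases of the class; for further cases it may hold less often.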